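Exam question: trace `O=C(C(F)(F)F)[C:3](/[CH:9]=[CH:7]/CCC[CH:6]=[CH2:1])=[CH2:8]>>O=C(C(F)(F)F)[C:3]1=[CH:9][C@@H:7]2CCC[C@@H:6]2[CH2:1][CH2:8]1` along its path, and state where its transition state lies and how high its barrier stands.

Answer. The structures come first. A carbonyl group carrying a trifluoromethyl group sits on C3. C3 is double-bonded to the methylene end C8 and single-bonded to C9, and C9 is double-bonded to C7, so C8, C3, C9 and C7 make up a chain of two conjugated double bonds. C7 carries a tether of three methylene groups that ends at C6, and C6 is double-bonded to the methylene end C1. The two methylene ends, C8 and C1, carry only hydrogen, and no tether runs between them.

Comparing the two sides of the reaction, C7-C6 and C8-C1 are the two new bonds. C9-C3 rises to a double bond, and C7-C9, C3-C8 and C6-C1 each drop to a single bond. The product as drawn has a six-membered ring fused to a five-membered ring. The carbonyl group stays on C3, and the three methylene groups of the tether stay between C7 and C6. Both C7 and C6 are drawn with a defined configuration in the product.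

As drawn, from left to right, this step is an intramolecular Diels-Alder reaction.

For the numbers that now enter, unless the sentence names something else, read every energy as electronic energy at B3LYP-D3(BJ)/def2-SVP in the gas phase and every barrier as measured from the minimum at the reactant end of the path, and by bond order is meant the Wiberg bond order in the IAO basis.

The atoms to watch on the climb are C7, C6, C8 and C1: the point at 26% of the stretch of the path in which the bonds change has an electronic energy at B3LYP-D3(BJ)/def2-SVP in the gas phase of 11.5 kcal/mol above the minimum at the reactant end of the path, with 2.60 Å for C7-C6 (bond order 0.11), 2.33 Å for C8-C1 (0.22).

Where does the transition state lie? 40% of the stretch of the path in which the bonds change lies before the transition state.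

Is it early or late? Early or late is judged here by the bond orders: on average the two forming bonds have come 33% of their way at the transition state (early under 40%, late over 60%), which makes it early; the place on the way, in per cent of the stretch, is a second measure.

How high is the barrier? The calculation gives a barrier of 13.7 kcal/mol at B3LYP-D3(BJ)/def2-SVP in the gas phase, in electronic energy, above the minimum at the reactant end of the path. Beside it stands a barrier of 20.0 kcal/mol at ωB97M-V/def2-TZVP//B3LYP-D3(BJ)/def2-SVP in the gas phase, in electronic energy, above the minimum at the reactant end of the path.

The two rings meet at C7-C6, and at the saddle point the ring fusion there is cis. The path has a single stage.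

Turning again to C7-C6 and C8-C1, the point at 51% of the stretch of the path in which the bonds change has an electronic energy at B3LYP-D3(BJ)/def2-SVP in the gas phase of 11.8 kcal/mol above the minimum at the reactant end of the path, with 2.37 Å for C7-C6 (bond order 0.36), 1.97 Å for C8-C1 (0.62). From the point at 51% of that stretch the energy has 52.1 kcal/mol yet to fall to the minimum at the product end of the path. The step comes to a reaction energy of -40.3 kcal/mol at B3LYP-D3(BJ)/def2-SVP in the gas phase, in electronic energy, between the minima at the two ends of the path.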